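`C/[N+:7]([O-:3])=[CH:2]/c1ccc(Cl)cc1.C[C:5]#[C:8]C(F)(F)F`

Look with me at a ring of five atoms: C2, N7 and O3 of the nitrone, C5 and C8 of the alkyne. Here is the step as drawn, and keep the labels in view, you will need them: `C/[N+:7]([O-:3])=[CH:2]/c1ccc(Cl)cc1.C[C:5]#[C:8]C(F)(F)F>>C[N:7]1[O:3][C:8](C(F)(F)F)=[C:5](C)[C@@H:2]1c1ccc(Cl)cc1`. The step drawn here, read from left to right, is a 1,3-dipolar cycloaddition of a nitrone to an alkyne.

Now read the drawing with me, atom by atom. N7 carries a methyl group and a formal positive charge, and O3, bonded to it, carries a formal negative charge. C2 is double-bonded to N7 and bears one hydrogen and the para-chlorophenyl ring. In the alkyne, C5 bears a methyl group and C8 the trifluoromethyl group. Now go to the right-hand side. You see two new bonds: C2-C5 forms and O3-C8 forms. Walk round the product ring and you pass N7, O3, C8, C5, C2 and come back to N7. C2-N7 drops to a single bond there. C5-C8, a triple bond on the left, stands as a double bond on the right. Notice which ends meet: O3 is joined to the carbon with the trifluoromethyl group, and C2 to the carbon with the methyl group.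

Before we walk the path, you need two conventions. The setting, unless another is named: electronic energy, B3LYP-D3(BJ)/def2-SVP, the gas phase, with a barrier measured from the complex of the two partners. Also, the bond orders are of Wiberg's kind, in the IAO basis.

Keep your eye on two pairs of atoms, C2 with C5 and O3 with C8. How far apart do they stand near the start of the stretch? Once 4% of the stretch of the path in which the bonds change lies behind, the electronic energy at B3LYP-D3(BJ)/def2-SVP in the gas phase has come to 8.7 kcal/mol above the complex of the two partners; C2-C5 measures 2.75 Å (bond order 0.05), O3-C8 measures 2.42 Å (0.07).

How high is the pass? The climb comes out as a barrier of 18.0 kcal/mol in electronic energy above the complex of the two partners at B3LYP-D3(BJ)/def2-SVP in the gas phase, and right beside it stands a barrier of 19.4 kcal/mol in electronic energy above the complex of the two partners at ωB97M-V/def2-TZVP//B3LYP-D3(BJ)/def2-SVP in the gas phase.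

Where does the transition state lie? 46% of the stretch of the path in which the bonds change lies before the transition state. Early or late is judged here by the bond orders: on average the two forming bonds have come 34% of their way at the transition state (early under 40%, late over 60%), which makes it early; the place on the way, in per cent of the stretch, is a second measure. The path has a single stage.

Take the same two pairs once more, C2 with C5 and O3 with C8. What do they show just beyond the saddle point? Once 50% of the stretch of the path in which the bonds change lies behind, the electronic energy at B3LYP-D3(BJ)/def2-SVP in the gas phase has come to 17.9 kcal/mol above the complex of the two partners; C2-C5 measures 2.18 Å (bond order 0.37), O3-C8 measures 1.97 Å (0.40). The point at 50% of that stretch is not the path's end: its energy stands 51.9 kcal/mol above the minimum at the product end of the path. For the whole step the calculation has a reaction energy that comes to -34.0 kcal/mol in electronic energy between the minima at the two ends of the path at B3LYP-D3(BJ)/def2-SVP in the gas phase.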